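`C=[C:16]=[CH2:6].N[C:9]#[C:2][OH:11]>>[H]/[O+:11]=[C-:2]\[C:9]1(N)[C:16](=C)[CH2:6]1` is the first reaction, and `C[C:14](=[O:15])/[C:13](C)=[C:4](/C)[OH:12].[H][H]>>C/[C:14]([OH:15])=[C:13](\C)[CH:4](C)[OH:12]` is the second reaction. How far does the gap between the barrier of the cyclopropane-forming addition of allene to the alkyne and that of the addition of dihydrogen to the enone move on the way from electronic energy to free energy?

I take the first reaction apart. One partner is allene, `C=[C:16]=[CH2:6]`. It has three carbons in a row and two double bonds that share the middle carbon. The middle carbon is C16. One methylene end is C6. The other methylene end carries no label, and I leave it alone. The other partner is an alkyne, `N[C:9]#[C:2][OH:11]`. Its triple bond runs between C9 and C2. C9 bears an amino group. C2 bears a hydroxyl group, whose oxygen is O11.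

Now the product, `[H]/[O+:11]=[C-:2]\[C:9]1(N)[C:16](=C)[CH2:6]1`. C9 has reached across to both labelled allene carbons. C9-C6 forms. C9-C16 forms. Two bonds form, and none breaks. The product holds a three-membered ring. Its members are C9, C16 and C6. C6-C16 drops to a single bond and is now one side of the ring. C16 keeps its double bond to the unlabelled methylene end, which is now exocyclic. C9 keeps its amino group. C2-C9 drops to a single bond; it was the triple bond of the alkyne. O11-C2 rises to a double bond. O11 keeps its hydrogen and is drawn with a positive formal charge. C2 is drawn with a negative formal charge and has two neighbours, O11 and C9. C2 and O11 stay outside the ring. At the saddle point three of the five named atoms form a ring, and a changing bond lies outside it.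

I turn to the second reaction. The organic partner is `C[C:14](=[O:15])/[C:13](C)=[C:4](/C)[OH:12]`. It is an enone with a hydroxyl group on the end of its double bond. C14 is the carbonyl carbon, O15 is its oxygen, and C14 bears a methyl group. C13 is the neighbour of C14 and bears a methyl group too. C13 is double-bonded to C4. C4 bears a methyl group and a hydroxyl group, whose oxygen is O12. The other partner is dihydrogen, `[H][H]`, with atoms Ha and Hb.

The product is `C/[C:14]([OH:15])=[C:13](\C)[CH:4](C)[OH:12]`. Ha-Hb breaks. O15-Ha forms at the oxygen end. C4-Hb forms at the carbon end. Two bonds form and one breaks. The double bonds shift in between. C14-O15 drops to a single bond. C14-C13 rises to a double bond. C4-C13 drops to a single bond. What was a ketone is now an enol, with a hydroxyl group on C14. C4 now has four single bonds: to C13, to its methyl group, to O12 and to Hb. O12 keeps its hydrogen. At the saddle point six of the seven named atoms form a ring: Ha, Hb, C4, C13, C14 and O15. O12 is the one outside.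

Now side by side, read off the drawings. Each reaction joins two molecules into one. Each makes two new single bonds. In each, multiple bonds of the starting molecules end as single bonds. The allene addition makes carbon-carbon bonds alone, closes a carbocycle, and leaves formal charges on the product. The dihydrogen addition makes one bond from oxygen to hydrogen and one from carbon to hydrogen, leaves an open chain, and its product is drawn uncharged. The two share no molecule. They differ in size, in functional groups, and in the ring traced by the changing bonds. Sorting the two by what goes in and what moves, in the second reaction a hydrogen is among the atoms whose bonds form or break, in the first reaction none is; both start from two molecules and end as one.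

Each barrier is counted from the separated molecules; all stand at ωB97M-V/def2-TZVP on geometries from B3LYP-D3(BJ)/def2-SVP in the gas phase. Temperature 298.15 K; zero-point and thermal terms from a frequency calculation at B3LYP-D3(BJ)/def2-SVP. The first reaction's barrier in kcal/mol: electronic energy 41.4; with zero-point energy 42.3; enthalpy 41.3; free energy (harmonic, 1 atm) 52.7; free energy (low modes after Grimme, 1 M) 51.1. From electronic energy to free energy, the second reaction's barrier in kcal/mol reads 43.6 (electronic energy), 47.5 (zero-point energy added), 45.5 (enthalpy), 55.0 (free energy, harmonic, 1 atm), 52.9 (free energy, low modes after Grimme, 1 M). From 1 atm to 1 M both free-energy barriers fall by 1.9 kcal/mol at 298.15 K (RT ln 24.46): in each reaction two molecules become one saddle point. What is left of the last step once the standard state is set aside, about +0.3 in the first reaction and about -0.1 kcal/mol in the second, is the low modes' treatment after Grimme.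

For the cyclopropane closure set against the dihydrogen addition, counted as the first reaction's barrier less the second's, the gap is -2.2 kcal/mol in electronic energy and -1.8 kcal/mol in free energy (low modes after Grimme, 1 M): it has moved by no more than 1.0 kcal/mol. Next I follow each pair of molecules to its one saddle point: adding zero-point energy moves the first reaction's barrier by +0.9 and the second reaction's by +3.9 kcal/mol: the first reaction's step is the lower by 3.0 kcal/mol. I count bonds to hydrogen off the drawings. Allene has four, the amino group two, the hydroxyl group of the alkyne one. The enone has nine on its three methyl groups and one on its hydroxyl group, and dihydrogen adds one. In the calculation, above 2,500 cm-1 the first reaction has seven modes in the two separate molecules and seven at the saddle point, the second eleven and ten; in both the first count equals the number of bonds to hydrogen atoms. The bond Ha-Hb is the one that breaks in the dihydrogen addition. Computed for both, the modes above 2,500 cm-1 move the first reaction's barrier by -0.5 and the second's by -4.9 kcal/mol: the second reaction's part is the lower by 4.4 kcal/mol; all other modes together move the first's by +1.4 and the second's by +8.8 kcal/mol. Against the run of pairs of this kind, of which 72 in 100 show it, the reaction with a hydrogen among the atoms whose bonds form or break does not have the lower zero-point step. For the allene addition, +0.9 kcal/mol is the first reaction's zero-point step; the 528 reactions from two molecules with no hydrogen among the atoms whose bonds form or break have a median of +1.4, with the first tenth at +0.3 and the last at +2.2 kcal/mol: it lies between the two tenths. And for the dihydrogen addition, among the 1,177 reactions from two molecules with a hydrogen among the atoms whose bonds form or break, whose changing bonds close a ring of six, the zero-point step has a median of -1.0 and its first and last tenth at -3.1 and +1.3 kcal/mol: the second reaction's, +3.9 kcal/mol, lies above the last.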